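A methyl group on the one side and ring carbonyl groups on the other: these sit on or next to the reacting atoms in `C[C:4]#[N+:7][O-:8].CC(=O)C1=CC(=O)[CH:3]=[CH:5]C1=O>>CC(=O)C1=CC(=O)[C@@H:3]2[O:8][N:7]=[C:4](C)[C@@H:5]2C1=O`.

As drawn, from left to right, this step is a 1,3-dipolar cycloaddition of a nitrile oxide to an alkene.

What is the first molecule? It is acetonitrile oxide, `C[C:4]#[N+:7][O-:8]`. C4 carries the methyl group and a triple bond to N7. N7 bears a formal positive charge, and O8, bonded to N7 alone, bears a formal negative charge.

What is its partner? It is a benzoquinone, `CC(=O)C1=CC(=O)[CH:3]=[CH:5]C1=O`: a six-membered ring of carbon atoms with two ring carbonyl groups at opposite positions and an acetyl group on one ring carbon. The ring holds two carbon-carbon double bonds. One of them carries the acetyl group at one end. The other is C5-C3, and each of its two carbons bears one hydrogen.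

How do the two ends of C5-C3 differ? Each is bonded to a ring carbonyl carbon. The carbonyl carbon on C5 has the acetyl-bearing ring carbon as its other ring neighbour. The carbonyl carbon on C3 has a ring carbon with a hydrogen as its other ring neighbour.

Which bonds change? C4-C5 forms and O8-C3 forms, so the carbon end of the first molecule joins C5 and its oxygen end joins C3. C5-C3 drops to a single bond, and C4-N7 drops to a double bond. The acetyl group and the ring double bond that carries it stay as drawn.

What is new in the product? A ring of C3, O8, N7, C4 and C5 now stands fused to the six-membered ring at C5-C3. C3 bears O8, C5 bears C4, each keeps its hydrogen and is drawn as a stereocentre, and the formal charges on N7 and O8 are gone.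

B3LYP-D3(BJ)/def2-SVP, gas phase, for energies, geometries and harmonic frequencies alike; in this class two molecules meet at the saddle point, and both barriers count from the separated molecules. Added here is the change in zero-point energy, the energy that a molecule's vibrations keep even at absolute zero. The barrier goes from 3.2 kcal/mol in electronic energy to 4.0 kcal/mol with zero-point energy: by +0.8 kcal/mol. 1,460 reactions counted for the class: a median correction of +0.8 kcal/mol, four in five between +0.2 kcal/mol and +1.2 kcal/mol. What to try on a further reaction of the class: add 0.8 kcal/mol, allow a margin of 0.6 kcal/mol; at least four cases in five stayed inside that. For this reaction the sum is 4.0 kcal/mol, the computed barrier 4.0 kcal/mol: a gap of 0.0 kcal/mol, inside the margin.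

How often such an estimate holds was counted on some computed cases of the class; for further cases it may hold less often.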